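`c1c(ccc2c1NC(=O)[C@]2(c1cc(C)c[c:5]c1OC[CH:4]=[CH2:3])O)C(F)(F)F`

What does it take for C5, the radical carbon of the aromatic ring, to bond to C4 of its own side chain? The structures come before any answer: `c1c(ccc2c1NC(=O)[C@]2(c1cc(C)c[c:5]c1OC[CH:4]=[CH2:3])O)C(F)(F)F>>c1c(C)c[c:5]2[C@@H:4](COc2c1[C@@]1(O)c2ccc(C(F)(F)F)cc2NC1=O)[CH2:3]`. The drawing shows a closure of a five-membered ring by an aryl radical onto an allyl group.

What has to be known about the drawing? One new bond is marked, C4-C5, and nothing breaks. C3-C4 becomes a single bond, and in the product C3 is a methylene carbon that carries the radical. Which groups stand nearby? C5 sits next to the ring carbon that bears the ether oxygen, and a ring hydrogen stands on its other side. The allyl group hangs on that oxygen. A methyl group stands opposite the oxygen-bearing carbon. On the far side of that carbon is a carbon with a hydroxyl group, part of a second ring system with an amide and a trifluoromethyl group.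

How close do C4 and C5 come at the saddle point, and what has happened to the double bond there? For comparison, the allyl group has a C3-C4 separation of 1.32 Å at the path's start. The calculation places C4-C5 at 2.31 Å in the transition state, and beside it C3-C4 at 1.34 Å at the saddle point. The ring in the product has a C4-C5 length of 1.52 Å at the path's product end and C3-C4 at 1.48 Å at the path's end.

Now the energies, where a convention is needed: gas-phase electronic energy is meant, measured from the reactant-side minimum. Both geometries and energies were computed with a neural network potential, OrbMol v2. How high is the climb? The computation returns a 3.3 kcal/mol barrier. And where does the step finish? The ring closure carries a -33.6 kcal/mol reaction energy, between the minima at either end. A single starting conformer stands behind the barrier. The potential was built to copy ωB97M-V in def2-TZVPD.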